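`C/[CH:2]=[N+:6](\[O-:5])[CH3:9]`

A methyl group, C9, and an oxygen, O5, sit on the same nitrogen, N6, in the reactant `C/[CH:2]=[N+:6](\[O-:5])[CH3:9]`, which gives the product `C/[CH:2]=[N:6]\[O:5][CH3:9]`. The class of this step gathers steps that start from one molecule, drawn from a public data set and recomputed at one level, in each of which, as here, a carbon-oxygen bond forms and a carbon-nitrogen bond breaks. The sorting looks at the changing bonds and at which of them share an atom, at nothing beyond in the molecule; the members hold up to 10 non-hydrogen atoms. The reactant is a nitrone, neutral overall, with a formal positive charge on N6 and a formal negative charge on O5. N6 has three neighbours: C2 through a double bond, and O5 and C9 through single bonds. O5 is terminal and bears no other atom. C2 carries one hydrogen and a methyl group, and as drawn that methyl group stands on the same side of the double bond as O5, across from C9. C9 carries three hydrogens, and N6 is its sole link to the rest of the molecule. Reactant and product are isomers: they hold the same atoms and differ in the attachment of C9. The atom that receives C9 is the direct neighbour of the atom that gives it up, and the methyl group changes its site between two bonded atoms. In this step C9-O5 forms and C9-N6 breaks. The product is an oxime ether with a methoxy group on nitrogen: O5 now bears C9 and N6, N6 bears C2 and O5, and neither atom carries a formal charge. Both barriers count from the minimum at the reactant end of the path, at B3LYP-D3(BJ)/def2-SVP, with geometries and harmonic frequencies of that level, as an ideal gas at 298.15 K and 1 atm; in this class one molecule passes through the saddle point. Three terms lead from the electronic barrier to the free energy of activation: zero-point energy, thermal enthalpy, and minus the temperature times the entropy, each as a change. The electronic barrier of this step, 75.4 kcal/mol, becomes 72.6 kcal/mol in free energy: the correction amounts to -2.8 kcal/mol. -0.5 kcal/mol is the entropy term by itself: translation and nearly all rotation of the single molecule carry through to the saddle point unchanged. 137 of this class's steps give a median correction of -2.3 kcal/mol; their middle four fifths span -3.4 kcal/mol to -0.6 kcal/mol; the step told here lies inside that range. A margin of 1.7 kcal/mol around the electronic barrier less 2.3 kcal/mol took in at least four in five of these steps: keep it for a further step. For this step the median correction gives 73.1 kcal/mol, the computed barrier 72.6 kcal/mol: a gap of 0.5 kcal/mol, inside the margin.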